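`C=CC[N+:3](=[CH2:5])[O-:2].COC(=O)[CH:8]=[CH2:1]>>C=CC[N:3]1[CH2:5][CH2:1][C@@H:8](C(=O)OC)[O:2]1`

`C=CC[N+:3](=[CH2:5])[O-:2].C1CC1[CH:8]=[CH2:1]>>C=CC[N:3]1[CH2:5][CH2:1][C@H:8](C2CC2)[O:2]1`

The two reactions drawn here belong to one class: read from left to right, each is a 1,3-dipolar cycloaddition of a nitrone to an alkene.

Both reactions start from the same nitrone, in which N3 carries an allyl group and a formal positive charge, stands double-bonded to the methylene carbon C5, and holds O2, with its formal negative charge, by a single bond. The nitrone meets a monosubstituted alkene, whose unsubstituted end is C1 and whose substituted carbon is C8. Two bonds form in both reactions, C5-C1 and O2-C8. No bond breaks: C5-N3 drops to a single bond, and C1-C8 drops to a single bond. The allyl group on N3 stands unchanged in the products, its double bond untouched. The one change between the reactions is the group on C8. In the methoxycarbonyl member this is an ester group, joined to C8 through its carbonyl carbon, and the partner is methyl acrylate. In the cyclopropyl member it is a ring of three carbons, joined to C8 through one of them, and the partner is vinylcyclopropane. In each, the group stands directly on an atom that gains a bond. Each product is a neutral ring of five atoms, running N3, C5, C1, C8, O2 and back to N3, with the member's group still on C8.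

Either member's barrier starts from the separated molecules; the geometries come from B3LYP-D3(BJ)/def2-SVP for both levels; electronic energy and the gas phase apply to every barrier here; no lower barrier is named where the two lie within 1.0 kcal/mol. At M06-2X/def2-TZVP, the methoxycarbonyl member has a barrier of 7.5 kcal/mol and the cyclopropyl member one of 12.3 kcal/mol: the two lie 4.8 kcal/mol apart, and the methoxycarbonyl member has the lower barrier. The methoxycarbonyl member comes to a barrier of 6.9 kcal/mol at ωB97M-V/def2-TZVP, the cyclopropyl member to one of 11.5 kcal/mol, a gap of 4.6 kcal/mol with the methoxycarbonyl member as the lower. From M06-2X/def2-TZVP to ωB97M-V/def2-TZVP the methoxycarbonyl member's barrier moves by -0.6 kcal/mol and the cyclopropyl member's by -0.8 kcal/mol; the gap between the two, counted as the cyclopropyl member's barrier less the methoxycarbonyl member's, changes from +4.8 kcal/mol to +4.6 kcal/mol, by 0.2 kcal/mol. Taking the counted pairs of the class together, 268 pairs of 330 reactions, the median size of a barrier's move is 0.7 kcal/mol, that of a gap's move 0.2 kcal/mol; 0.5 kcal/mol or less is the move of eight gaps in ten; where the gap is called at M06-2X/def2-TZVP, in 170 pairs, the order holds at ωB97M-V/def2-TZVP in 159, turns in none and is too close to call in 11; this pair is among those counted. With a further pair of the class in view, the gap at M06-2X/def2-TZVP stands for the gap at ωB97M-V/def2-TZVP, give or take 0.5 kcal/mol in eight cases of ten; a single barrier is another matter: its median move, 0.7 kcal/mol, is at least twice the gap's, 0.2 kcal/mol; how true either level is lies outside these numbers. The gap of this pair moves by 0.2 kcal/mol, which lies within the 0.5 kcal/mol that covers eight cases of ten; the methoxycarbonyl member has the lower barrier at M06-2X/def2-TZVP and at ωB97M-V/def2-TZVP alike: the order holds.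

How often such an estimate holds was counted on some computed cases of the class; for further cases it may hold less often.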